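The drawn structures show `[CH2:4]1C(=O)NN=C(c2cc(OC)c(OC)c[c:8]21)c1ccc(Cl)cc1.c1cc2C(=O)[N:7]([O:2])C(c2cc1)=O>>N1NC(=O)[CH:4][c:8]2c(C=1c1ccc(Cl)cc1)cc(c(c2)OC)OC.c1cc2C(=O)[N:7](C(c2cc1)=O)[OH:2]`. The drawing shows a hydrogen atom transfer to the phthalimide N-oxyl radical. In the substrate, a seven-membered ring is fused to a benzene ring bearing two methoxy groups, and a chlorophenyl group sits on the ring carbon that is doubly bonded to nitrogen. C4 is a methylene carbon joined to the ring carbon C8 and to an amide carbonyl carbon. In the phthalimide oxyl, the radical oxygen O2 is bonded to N7, which stands between two imide carbonyl groups. On the right of the arrow, C4 bears one hydrogen and is the radical centre, and O2 bears the former H4. C4-H4 breaks and H4-O2 forms.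

The forecaster was shown the structures, the changing bonds, the method and what was asked, and no number. The forecaster reasoned that C4 was doubly activated: benzylic to the dimethoxyarene and alpha to the amide carbonyl. The resulting radical was expected to spread into both the arene and the carbonyl group, so the carbon-hydrogen bond should be weaker than in a simple benzylic position. The forecaster thought the oxyl strongly electrophilic because of its two imide carbonyl groups, and it reasoned that the electron-rich arene would give polar stabilisation at the saddle point. Next the forecaster argued that the puckered ring might align the breaking bond imperfectly with the arene pi system, and it judged the amide carbonyl a mildly electron-poor neighbour working slightly against the polar effect. The forecaster reasoned that loss of zero-point energy in the stretching mode would lower the electronic barrier slightly, and it thought that tightening of the two partners would add a little in free energy. The forecaster expected a nearly symmetric saddle point for a transfer between heavy atoms, and it guessed C4-H4 and H4-O2 at almost equal lengths.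

Gas-phase free energy (low modes treated after Grimme, 1 atm and 298 K) is meant, counted from the two partners' complex. Both energies and geometries rest on OrbMol v2, which is a neural network potential. The potential was built to copy ωB97M-V/def2-TZVPD. A small network taught on like steps at the potential's target DFT level adjusted the electronic energies and left the geometries unchanged. The calculation gives a barrier that comes to 21.1 kcal/mol. The blind guess of 10.0 kcal/mol for the barrier lay 11.1 kcal/mol too low. The two sides of the step differ by an energy of reaction of 7.9 kcal/mol, from one end of the path to the other, where the products stay together as one complex. Only one starting arrangement and conformer of the partners was followed.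

Beside the reacting carbon, the optimised structures have C8-C4 measuring 1.50 Å at the path's reactant end, C8-C4 measuring 1.45 Å in the transition structure and C8-C4 measuring 1.40 Å at the path's product end. At the oxyl oxygen, the same structures have N7-O2 at 1.25 Å at the start of the path, N7-O2 measuring 1.32 Å at the transition state and N7-O2 measuring 1.37 Å at the path's end. The bond that breaks appears with C4-H4 at 1.09 Å at the path's reactant end and C4-H4 measuring 1.32 Å at the transition state. The guess of 1.26 Å for C4-H4 was 0.06 Å too short. The bond that forms appears with H4-O2 of length 0.97 Å at the product end and H4-O2 measuring 1.22 Å at the saddle. The forecast of 1.27 Å for H4-O2 was 0.05 Å too long. Thermal terms were taken from the uncorrected potential.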